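Of the two bonds that have to go when this carboxylate leaves as carbon dioxide, which one moves ahead of the other?

The step as drawn is `CC(=O)OCc1cc2[c:9]([C:8](=[O:5])[O-:1])[n:3][o:2][c:7]2cc1F>>CC(=O)OCc1cc([C:9]#[N:3])[c:7]([O-:2])cc1F.[C:8](=[O:5])=[O:1]`.

As drawn, from left to right, this step is a Kemp decarboxylation, in which a 1,2-benzisoxazole-3-carboxylate loses carbon dioxide as the N-O bond breaks, drawn as one step.

What do the structures demand? C8-C9 breaks and N3-O2 breaks, and no bond is drawn as forming. C9-N3 rises to a triple bond, the cyano group of the product, and O1-C8 rises to a double bond in carbon dioxide. The negative charge, drawn on O1 in the reactant, stands on O2 in the product. The carboxylate sits on C9, and O2 is bonded to N3 and C7. The benzene ring also carries a fluorine atom and an acetoxymethyl group, and neither stands on a reacting atom.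

Does the path pause at an intermediate between the two cleavages? The path has a single stage.

How long are the two breaking bonds at the saddle point? The reactant has a C8-C9 distance of 1.53 Å at the reactant end of the path and an N3-O2 distance of 1.41 Å. The saddle point, with a single imaginary frequency of 399i cm-1, shows lengths of 1.79 Å for C8-C9 and 2.10 Å for N3-O2 at the transition state.

How far has each bond come by then? Bond orders are Wiberg bond orders in the IAO basis and charges are IAO charges. The bond order of C8-C9 at the transition state, 0.52, is larger than that of N3-O2, 0.37. C8-C9 has made 44% of its change in bond order at the transition state, and N3-O2 has made 66% of its change in bond order. Along the path N3-O2 changes before C8-C9.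

Which atom takes up the negative charge as the ring opens? The optimised structures have O2 with a charge of -0.20 e at the reactant end of the path and O2 with a charge of -0.50 e at the transition state.

Where between reactant and product does this saddle point lie? On average the two breaking bonds stand at 55% of their change in bond order, and the transition state is central.

How high is the climb to it? The setting, unless another is named: enthalpy, B3LYP-D3(BJ)/ma-def2-SVP (with p functions on hydrogen), a conductor-like polarizable continuum model of acetonitrile, with a barrier measured from the minimum at the reactant end of the path; the geometries were optimised in that medium too. In the calculation, level after level on the same structures (the saddle point and the minima on both sides, from B3LYP-D3(BJ)/ma-def2-SVP (with p functions on hydrogen)), the barrier in enthalpy above the minimum at the reactant end of the path in a conductor-like polarizable continuum model of acetonitrile reads 16.5 kcal/mol at B3LYP-D3(BJ)/ma-def2-SVP (with p functions on hydrogen), 25.4 kcal/mol at M06-2X/def2-TZVP, 24.1 kcal/mol at ωB97M-V/def2-TZVP and 22.7 kcal/mol at ωB97X-D/def2-TZVP.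

Where does the step end? It ends with a -29.4 kcal/mol reaction energy in enthalpy between the minima at the two ends of the path at B3LYP-D3(BJ)/ma-def2-SVP (with p functions on hydrogen) in a conductor-like polarizable continuum model of acetonitrile.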